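Start with the drawing, `C[C:8](=[C:3](C)C)/[C:1](N)=[CH:9]/N>>C[C:8]1=[C:1](N)[CH:9](N)[C:3]1(C)C`, and read the groups on the reacting atoms. C3 carries two methyl groups and C8 carries one. C1 and C9 each carry an amino group, and C9 has a hydrogen as well. Now look at the two sides. C3 and C9 stand at the two ends of the open chain, and on the right they are joined: C3-C9 is the new bond, and it closes a ring of four carbons. The drawn double bonds change places too: C1-C9 drops to a single bond, C8-C3 drops to a single bond, and C1-C8 rises to a double bond. The path runs through a saddle point, where the reacting atoms form a ring of four atoms.

Where was that saddle point found? It was optimised, with the minima on both sides, at B3LYP-D3(BJ)/def2-SVP in the gas phase, and every other level you meet today is a single point on those geometries. So what do you want to know? How high is the barrier at the geometry's own level, and how far does the number differ at the others? Energies are given in electronic energy at B3LYP-D3(BJ)/def2-SVP in the gas phase, unless something else is named, and a barrier is counted from the minimum at the reactant end of the path.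

How high, then? The calculation gives a 30.7 kcal/mol barrier in electronic energy above the minimum at the reactant end of the path at B3LYP-D3(BJ)/def2-SVP in the gas phase. For the whole step you get a reaction energy in electronic energy between the minima at the two ends of the path at B3LYP-D3(BJ)/def2-SVP in the gas phase that comes to 4.5 kcal/mol.

Now keep the basis set and turn to the next level. What comes out there? The single points give a 31.3 kcal/mol barrier in electronic energy above the minimum at the reactant end of the path at B3LYP/def2-SVP//B3LYP-D3(BJ)/def2-SVP in the gas phase. For the whole step they give a reaction energy in electronic energy between the minima at the two ends of the path at B3LYP/def2-SVP//B3LYP-D3(BJ)/def2-SVP in the gas phase that comes to 4.7 kcal/mol. And the shift against the geometry's own level? In electronic energy in the gas phase, the change from B3LYP-D3(BJ)/def2-SVP to B3LYP/def2-SVP//B3LYP-D3(BJ)/def2-SVP moves the barrier, counted from the minimum at the reactant end of the path, by 0.6 kcal/mol, which counts as about the same.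

One name remains, with another functional and another basis set. What comes out there? These single points give a 34.5 kcal/mol barrier in electronic energy above the minimum at the reactant end of the path at M06-2X/def2-TZVP//B3LYP-D3(BJ)/def2-SVP in the gas phase. For the whole step you find a reaction energy in electronic energy between the minima at the two ends of the path at M06-2X/def2-TZVP//B3LYP-D3(BJ)/def2-SVP in the gas phase that comes to 4.2 kcal/mol. And the shift this time? In electronic energy in the gas phase, the change from B3LYP-D3(BJ)/def2-SVP to M06-2X/def2-TZVP//B3LYP-D3(BJ)/def2-SVP raises the barrier, counted from the minimum at the reactant end of the path, by 3.7 kcal/mol.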